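`COc1ccc([C:5]#[C:6][CH2:7][O:4][S:3]C)cc1`

Five atoms, C5, C6, C7, O4 and S3, make up the ring of the transition state in `COc1ccc([C:5]#[C:6][CH2:7][O:4][S:3]C)cc1>>COc1ccc([C:5](=[C:6]=[CH2:7])[S@:3](C)=[O:4])cc1`. The reactant is an open-chain alkyne with C5-C6 as its triple bond. C5 carries an aryl ring, and that ring has a methoxy group para to the alkyne. C6 is joined to C7, a methylene carbon, and C7 bears O4. O4 is joined by a single bond to S3, the divalent sulfur of the chain, and S3 carries a methyl group. C6 and O4 carry no group of their own. At the reacting atoms, S3 reaches across the ring to C5, where the new bond C5-S3 forms, and C7-O4 breaks in the same step. C6-C7 rises to a double bond and O4-S3 rises to a double bond, while C5-C6, drawn triple in the reactant, is drawn double in the product. The product is an allene in which C5 now bears S3 and S3 is the sulfur of a sulfoxide, with O4 as its oxygen.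

We have computed 35 reactions of this reaction's class ourselves and counted them into a card (a summary in numbers, counted over reactions of one class); as drawn, each of them is a [2,3]-sigmatropic rearrangement of a propargylic sulfenate to an allenyl sulfoxide; they all start from a propargylic methanesulfenate with a group on the alkyne's end carbon or the carbon that bears oxygen, or a propargylic sulfenate with a group on the alkyne's end carbon and a CH2 group on sulfur. All energies here are electronic, at ωB97M-V/def2-TZVP//B3LYP-D3(BJ)/def2-SVP in the gas phase, and a barrier is measured from the minimum at the reactant end of the path. The barriers on the card centre on a median of 22.0 kcal/mol and, for eight of ten, stay between 15.6 kcal/mol and 23.9 kcal/mol. The card checks itself: one member is left out and estimated by the median of the rest, and so each in turn; the mean miss is 1.9 kcal/mol, and 74% of the members are met within two kcal/mol. Estimated from the other members alone, this reaction's barrier is 22.0 kcal/mol. Computed for this reaction itself, the barrier is 23.3 kcal/mol. Held against the range that eight in ten of the card's barriers fill, this barrier lies inside it. Estimate and calculation lie 1.3 kcal/mol apart, the estimate too low; on the mean the card errs by 1.9 kcal/mol, so this miss is the smaller. At the saddle point, C5-S3: between 2.08 Å and 2.57 Å in eight of ten of the card's reactions, 2.31 Å by the card's estimate, 2.33 Å in the calculation; C7-O4: between 1.77 Å and 1.97 Å in eight of ten of the card's reactions, 1.92 Å by the card's estimate, 1.94 Å in the calculation.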